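`C[CH2:8][OH:5].Clc1ccc([C:7](C2CC2)=[O:3])cc1>>C[CH:8]=[O:5].Clc1ccc([C@@H:7](C2CC2)[OH:3])cc1`

`C[CH2:8][OH:5].Clc1ccccc1[C:7](C1CC1)=[O:3]>>C[CH:8]=[O:5].Clc1ccccc1[C@@H:7](C1CC1)[OH:3]`

The two reactions drawn here belong to one class: read from left to right, each is an uncatalysed transfer of two hydrogens from an alcohol to a carbonyl group.

Ethanol is one reactant in both reactions: C8 is its carbinol carbon, bearing H8, and O5 is its hydroxyl oxygen, bearing H5. The other reactant in both is an aryl cyclopropyl ketone, with C7 as the carbonyl carbon and O3 as the carbonyl oxygen; C7 carries a cyclopropyl ring and a chlorinated benzene ring. For the 4-chlorophenyl member and the 2-chlorophenyl member alike, H8 passes from C8 to C7: H8-C8 breaks and H8-C7 forms. H5 passes from O5 to O3: O5-H5 breaks and H5-O3 forms. C8-O5 rises to a double bond, and C7-O3 drops to a single bond. The one thing changed from member to member is the aryl group on C7, through the position of its chlorine atom. In the 4-chlorophenyl member, the chlorine stands para to the ring carbon bonded to C7, five bonds from C7. In the 2-chlorophenyl member, it stands ortho to that ring carbon, three bonds from C7. The chlorine sits on no atom that gains or loses a bond in either member. Each reaction gives acetaldehyde, in which C8 and O5 form the carbonyl group, and a secondary alcohol, in which C7 holds the former H8, the oxygen O3 with the former H5, the cyclopropyl ring and the chlorinated ring.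

A gap is called only where it is larger than 1.0 kcal/mol; the two barriers have the same kind of zero: the separated molecules; every barrier below is an electronic energy in the gas phase; one set of geometries, from B3LYP-D3(BJ)/def2-SVP, serves both levels. At B3LYP-D3(BJ)/def2-SVP, the 4-chlorophenyl member has a barrier of 22.1 kcal/mol and the 2-chlorophenyl member one of 17.8 kcal/mol: the 2-chlorophenyl member has the lower barrier, by 4.3 kcal/mol. The 4-chlorophenyl member's barrier stands at 27.5 kcal/mol and the 2-chlorophenyl member's at 24.6 kcal/mol at B3LYP-D3(BJ)/def2-TZVP; the gap is 2.9 kcal/mol, and the lower barrier is the 2-chlorophenyl member's. Between B3LYP-D3(BJ)/def2-SVP and B3LYP-D3(BJ)/def2-TZVP the two barriers move by +5.4 kcal/mol (the 4-chlorophenyl member) and +6.8 kcal/mol (the 2-chlorophenyl member); with its sign, as the 2-chlorophenyl member's barrier less the 4-chlorophenyl member's, the gap reads -4.3 kcal/mol and then -2.9 kcal/mol: a move of 1.4 kcal/mol. Taking the counted pairs of the class together, 271 pairs of 267 reactions, 5.6 kcal/mol is the median size of a barrier's move and 0.4 kcal/mol that of a gap's; eight of ten gaps move by 0.8 kcal/mol or less; taken over the 163 pairs whose gap is called at B3LYP-D3(BJ)/def2-SVP: the same order at B3LYP-D3(BJ)/def2-TZVP in 129, the other order in none, too close to call in 34; the class's count takes in this pair too. If a further pair of this class is in question, take the gap at B3LYP-D3(BJ)/def2-SVP as the estimate of the gap at B3LYP-D3(BJ)/def2-TZVP, usually to within 0.8 kcal/mol; a single barrier is another matter: its median move, 5.6 kcal/mol, is at least twice the gap's, 0.4 kcal/mol; the 0.8 kcal/mol comes from the spread of the gaps' moves and says nothing of the error of either level. The gap of this pair moves by 1.4 kcal/mol, which lies beyond the 0.8 kcal/mol that covers eight cases of ten; the pair's order holds: the 2-chlorophenyl member has the lower barrier at B3LYP-D3(BJ)/def2-SVP and at B3LYP-D3(BJ)/def2-TZVP.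

How often such an estimate holds was counted on some computed cases of the class; for further cases it may hold less often.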